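As drawn, the reactant `C[C:7](=O)[N:5](N)[C:3](N)=[O:4]` carries three substituents on N5: an amino group, the acetyl carbon C7 with its methyl group and carbonyl oxygen, and the carbon C3. That carbon in turn bears an amino group and the doubly bonded oxygen O4. In the product `C[C:7](=O)[O:4]/[C:3](N)=[N:5]/N` the acetyl group sits on O4. Two bonds change as drawn in the connectivity: C7-O4 forms and N5-C7 breaks. Between the two ends of the migration, N5-C3 rises to a double bond and C3-O4 drops to a single bond. The reacting atoms C7, N5, C3 and O4 close a ring of four atoms at the transition state.

From the structures alone, a forecaster expected a costly shift. The forecaster mistakenly reasoned that the lone pairs of O4 are shared with the neighbouring nitrogen atoms (in fact the nitrogens donate their lone pairs into the carbonyl group), and inferred from that mistaken premise that the oxygen should attack the acetyl carbon only weakly. It reasoned that the lone pair of N5 is spread over both carbonyl groups and that this stabilisation would be given up only at the end. The forecaster judged the angles of the small ring at C7 and C3 to be poor. The forecaster thought the product the less stable arrangement, so it expected a late transition state. It expected the oxygen to approach the acetyl carbon first and the bond to nitrogen to lengthen only afterwards. The forecaster assumed that no tetrahedral intermediate could persist in such a ring, so the path should pass over one saddle in a single stage.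

Two conventions are needed to follow the path. On energies, unless something else is named, an energy here is an electronic energy at B3LYP-D3(BJ)/def2-SVP in the gas phase, and a barrier is counted from the minimum at the reactant end of the path. On bonding, bond orders are Wiberg bond orders in the IAO basis.

What deserves attention on the way up is the position of the acetyl carbon between its two partners. In the calculation, 51% into the stretch of the path in which the bonds change, the electronic energy at B3LYP-D3(BJ)/def2-SVP in the gas phase stands at 39.7 kcal/mol above the minimum at the reactant end of the path; C7-O4 is 1.99 Å long (bond order 0.25), N5-C7 is 1.74 Å long (0.62). As to the summit of the path, the transition state lies at 60% of the stretch of the path in which the bonds change. On that position, the blind forecast that the transition state would be late does not hold: judged by how far the bond changes have come, the transition state is central.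

The next question is how the two bond changes are placed relative to one another. The calculation finds that N5-C7 reaches half of its change at 54% of the stretch of the path in which the bonds change, while C7-O4 reaches half of its change at 60% of that stretch. On the sequence, the blind forecast that C7-O4 would change before N5-C7 along the path has the numbers leaning against it: they put N5-C7 ahead, though not by enough on every measure for a firm call. As to the number of stages, the forecast that the path would run in one stage holds: the path has a single stage.

At the product end, the thing to inspect is the new link to oxygen and the distance of C7 from the nitrogen it has left. There, 99% into the stretch of the path in which the bonds change, the electronic energy at B3LYP-D3(BJ)/def2-SVP in the gas phase stands at 31.0 kcal/mol above the minimum at the reactant end of the path; C7-O4 is 1.41 Å long (bond order 0.89), N5-C7 is 2.62 Å long (0.02).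

There remains the height of the climb. The calculation gives a barrier of 44.8 kcal/mol in electronic energy above the minimum at the reactant end of the path at B3LYP-D3(BJ)/def2-SVP in the gas phase. A single-point evaluation on the same geometries gives a barrier of 42.9 kcal/mol in electronic energy above the minimum at the reactant end of the path at ωB97M-V/def2-TZVP//B3LYP-D3(BJ)/def2-SVP in the gas phase. Against the path's own value, the blind forecast of 38.0 kcal/mol for the barrier in electronic energy above the minimum at the reactant end of the path at B3LYP-D3(BJ)/def2-SVP in the gas phase came out 6.8 kcal/mol too low.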